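`Fc1ccc([N:5]=[N+:1]=[N-:2])cc1.CC(C)[C:6]#[C:7]C`

Every member starts from the same azide, `[N-:2]=[N+:1]=[N:5]c1ccc(F)cc1`. The end nitrogen N5 carries the fluorophenyl ring, the middle nitrogen N1 bears the formal positive charge, and N2 at the other end bears the formal negative charge and no further group. The partner is an alkyne with a methyl group on C7 and a variable group on C6. Drawn for the isopropyl member, the whole change is `Fc1ccc([N:5]=[N+:1]=[N-:2])cc1.CC(C)[C:6]#[C:7]C>>CC(C)[c:6]1[n:2][n:1][n:5](-c2ccc(F)cc2)[c:7]1C`.

Which bonds are drawn as new? Two bonds form, N5-C7 and N2-C6. The three nitrogens and the two alkyne carbons end up in one ring of five atoms. All four members are drawn the same way, with N2 going to the carbon that bears the varied group and N5 to the carbon that bears the methyl group. At the transition state, too, the reacting atoms form a ring of five atoms.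

What differs from member to member, and how close does it sit? Only the group on C6 differs, and its attached atom is bonded directly to that reacting carbon. The isopropyl partner, `CC#CC(C)C`, has there a saturated carbon with two methyl groups and one hydrogen. The acetoxymethyl partner, `CC#CCOC(C)=O`, has a methylene carbon that bears an ester oxygen. The (methoxycarbonyl)methyl partner, `CC#CCC(=O)OC`, also has a methylene carbon, but this one bears the carbonyl carbon of an ester. The 2-pyridyl partner, `CC#Cc1ccccn1`, joins the triple bond straight to a carbon of a six-membered ring, with the ring nitrogen next to that carbon. As drawn, the series falls into three kinds: one branched alkyl group, two methylene groups with an ester, and one ring.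

What should these groups do to the climb? The forecaster reasoned that the addition would be helped by a triple bond that accepts electrons better from the azide. It expected that the 2-pyridyl ring would lower the acceptor orbital through direct conjugation, and it expected the lowest barrier there. The forecaster thought that the two methylene groups could act through induction alone, and it expected both to give barriers below that of a plain alkyl group. It reasoned that an oxygen on the methylene should withdraw more strongly than a carbonyl whose oxygen is one bond further out, and it expected the acetoxymethyl member to come in below the (methoxycarbonyl)methyl member. The forecaster expected that the isopropyl group would release electrons into the triple bond and would put two methyl groups beside the forming bond, and it expected the highest barrier there.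

How high are the barriers in the calculation? Unless something else is named, barriers are counted from the separated molecules and given in electronic energy, in the gas phase, at ωB97M-V/def2-TZVP//B3LYP-D3(BJ)/def2-SVP. On the order of the four, the blind forecast that the barriers would rise in the order the 2-pyridyl member, the acetoxymethyl member, the (methoxycarbonyl)methyl member and the isopropyl member does not hold: in rising order of the barrier in electronic energy above the separated molecules at ωB97M-V/def2-TZVP//B3LYP-D3(BJ)/def2-SVP in the gas phase: the (methoxycarbonyl)methyl member, 18.8 kcal/mol, and the acetoxymethyl member, 19.0 kcal/mol, about the same; the isopropyl member, 20.2 kcal/mol, and the 2-pyridyl member, 20.7 kcal/mol, about the same. The series covers a range of 1.9 kcal/mol between the lowest and the highest value of the barrier in electronic energy above the separated molecules at ωB97M-V/def2-TZVP//B3LYP-D3(BJ)/def2-SVP in the gas phase in the series. Alongside it stands a range of 1.9 kcal/mol between the lowest and the highest value of the barrier in electronic energy above the separated molecules at B3LYP-D3(BJ)/def2-SVP in the gas phase in the series.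

Where do the closed rings lie? The isopropyl product `Cc1c(C(C)C)nnn1-c1ccc(F)cc1` comes with a reaction energy of -70.7 kcal/mol in electronic energy between the separate, relaxed molecules of the two sides at ωB97M-V/def2-TZVP//B3LYP-D3(BJ)/def2-SVP in the gas phase for the isopropyl member. The ring `CC(=O)OCc1nnn(-c2ccc(F)cc2)c1C` has a reaction energy of -74.6 kcal/mol in electronic energy between the separate, relaxed molecules of the two sides at ωB97M-V/def2-TZVP//B3LYP-D3(BJ)/def2-SVP in the gas phase for the acetoxymethyl member. For `Cc1c(-c2ccccn2)nnn1-c1ccc(F)cc1` the calculation has a reaction energy of -75.2 kcal/mol in electronic energy between the separate, relaxed molecules of the two sides at ωB97M-V/def2-TZVP//B3LYP-D3(BJ)/def2-SVP in the gas phase for the 2-pyridyl member. The last ring, `COC(=O)Cc1nnn(-c2ccc(F)cc2)c1C`, carries a reaction energy of -73.6 kcal/mol in electronic energy between the separate, relaxed molecules of the two sides at ωB97M-V/def2-TZVP//B3LYP-D3(BJ)/def2-SVP in the gas phase for the (methoxycarbonyl)methyl member. Does the reaction energy go along with the barrier here?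

Among the four members, in two of the three pairs that differ in both, the lower barrier in electronic energy above the separated molecules at ωB97M-V/def2-TZVP//B3LYP-D3(BJ)/def2-SVP in the gas phase goes with the lower reaction energy between the separate, relaxed molecules of the two sides, in the other one with the higher: the two do not go one way together; in one further pair the barrier differs though the reaction energy does not.

The transition states come next. By bond order is meant the Wiberg bond order in the IAO basis, by charge the IAO charge, at B3LYP-D3(BJ)/def2-SVP.

How far have the two new bonds come? The transition state is early in all four members. In numbers, on average the two forming bonds stand at 21% of their change in bond order at the transition state of the isopropyl member, and on average the two forming bonds stand at 21% of their change in bond order at the transition state of the acetoxymethyl member. Likewise, on average the two forming bonds stand at 20% of their change in bond order at the transition state of the 2-pyridyl member, and on average the two forming bonds stand at 20% of their change in bond order at the transition state of the (methoxycarbonyl)methyl member.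

How evenly do the two change? The optimised structures carry a synchronicity of 0.86 at the transition state of the isopropyl member and a synchronicity of 0.89 at the transition state of the acetoxymethyl member. The other two members carry a synchronicity of 0.88 at the transition state of the 2-pyridyl member and a synchronicity of 0.87 at the transition state of the (methoxycarbonyl)methyl member. At the transition state of the acetoxymethyl member, N2-C6 and N5-C7 are about equally far along, and at the transition state of the 2-pyridyl member, N2-C6 and N5-C7 are about equally far along.

What about the distance at the carbon that bears the varied group? Here, in rising order of the length of N2-C6 at the transition state: the isopropyl member, 2.10 Å, and the acetoxymethyl member, 2.12 Å, and the (methoxycarbonyl)methyl member, 2.13 Å, about the same; the 2-pyridyl member, 2.18 Å.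

And the charges on the two alkyne carbons? The varied carbon holds -0.06 e on C6 at the transition state of the isopropyl member and -0.07 e on C6 at the transition state of the acetoxymethyl member. The same atom holds -0.07 e on C6 at the transition state of the (methoxycarbonyl)methyl member and -0.08 e on C6 at the transition state of the 2-pyridyl member. On the methyl-bearing carbon, in rising order of the charge on C7 at the transition state: the isopropyl member, -0.02 e; the acetoxymethyl member, 0.01 e, and the (methoxycarbonyl)methyl member, 0.02 e, and the 2-pyridyl member, 0.03 e, about the same.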